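`COC(=O)[N:8]=[N+:2]=[N-:5].CO[CH:3]=[CH2:6]>>COC(=O)[N:8]1[N:2]=[N:5][C@@H:3](OC)[CH2:6]1`

`COC(=O)[N:8]=[N+:2]=[N-:5].C[CH:3]=[CH2:6]>>COC(=O)[N:8]1[N:2]=[N:5][C@H:3](C)[CH2:6]1`

The two reactions shown share their class: either one, taken from left to right as drawn, is a 1,3-dipolar cycloaddition of an azide to an alkene.

Both reactions have the same azide on the left-hand side, its nitrogen chain running N8, N2, N5 with the ester group on N8. Its partner in each reaction is an alkene with the double bond C3-C6, in which C6 is a methylene end and C3 carries one hydrogen and one other group. The right-hand side of each reaction holds one molecule, a five-membered ring of the atoms N8, N2, N5, C3 and C6. Two bonds stand there that the left-hand side lacks: N8-C6 and N5-C3. No connection between atoms is gone. N8-N2 drops to a single bond, and C6-C3 drops to a single bond. The formal charges on N2 and N5 of the azide are absent from the ring. In the methoxy member the changed group is a methoxy group, in the methyl member a methyl group. In both members it stands directly on C3, an atom whose bonds change, on the left-hand side as on the right-hand side, where C3 is a ring carbon bonded to N5 and C6. The methoxy group is joined to C3 through its oxygen, the methyl group through its carbon.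

Reaction energies are ranked with their signs, the more negative being the lower, and not ranked at 1.0 kcal/mol or less apart; only the medium changes; the reaction energies stay electronic and at B3LYP-D3(BJ)/def2-SVP; reactants and products keep their gas-phase structures, and the solvent model is applied to these in a single-point calculation; both reaction energies are defined alike: the difference between the separate, relaxed molecules of the two sides, with the left-hand side subtracted.

The reaction energies in the gas phase are -26.7 kcal/mol (the methoxy member) and -30.3 kcal/mol (the methyl member); the difference comes to 3.6 kcal/mol, and the lower value belongs to the methyl member.

The methoxy member has a reaction energy of -27.6 kcal/mol in a conductor-like polarizable continuum model of toluene, the methyl member one of -31.8 kcal/mol: the methyl member is lower in reaction energy by 4.2 kcal/mol.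

The difference, the methyl member's reaction energy less the methoxy member's, is itself a reaction energy: that of a formal exchange, the methyl member's reaction run forwards and the methoxy member's run backwards.

The step from the gas phase to the conductor-like model of toluene changes the reaction energy of the methoxy member by -0.9 kcal/mol and that of the methyl member by -1.5 kcal/mol: the difference goes from -3.6 kcal/mol to -4.2 kcal/mol, a change of 0.6 kcal/mol.

For 837 counted pairs from 758 reactions of the class, one reaction energy shifts by 0.5 kcal/mol and a pair's difference by 0.3 kcal/mol (median sizes); in eight pairs out of ten the difference changes by 0.7 kcal/mol at most; a lower member can be named in the gas phase in 574 pairs: in the conductor-like model of toluene the same member is lower in 541, the other in none, and the call is too close in 33; the pairs counted for the class include this pair.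

For one more pair from the class, the difference in the gas phase serves as the estimate in the conductor-like model of toluene, to within 0.7 kcal/mol eight times out of ten; the ranking is kept in 541 of 574 ranked pairs; a difference changes by 0.3 kcal/mol in the median, a reaction energy on its own shifts by 0.5 kcal/mol: more, though not twice as much; the 0.7 kcal/mol reflects how the differences scatter, not how accurate the continuum model is.

For this pair the rule is off by 0.6 kcal/mol, a miss within the 0.7 kcal/mol that covers eight pairs in ten; the methyl member stays the lower member, in the gas phase and in the conductor-like model of toluene.

How often such an estimate holds was counted on some computed cases of the class; for further cases it may hold less often.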